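Two bonds have to be made in `FC(F)[C:5]#[N+:4][S-:6].CO[C@@H](C)[CH:2]=[O:1]>>CO[C@@H](C)[C@H:2]1[C:5](C(F)F)=[N:4][S:6][O:1]1`: C5-C2 and S6-O1. C2-O1 drops to a single bond. C5-N4, drawn triple on the left, is drawn double on the right. The product `CO[C@@H](C)[C@@H]1OSN=C1C(F)F` carries a ring of five atoms.

As drawn, from left to right, this step is a 1,3-dipolar cycloaddition of a nitrile sulfide to a carbonyl group. This way round is computed here as a rival to the other one; whether partners of these two kinds take it in an experiment is not said here.

Anyone planning a reaction wants one figure for the climb, yet a single saddle point can be quoted in several ways. How high does it stand? Which kind of energy is being quoted? Where does the count start?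

A word on the convention: unless something else is named, an energy here is an electronic energy at ωB97M-V/def2-TZVP on geometries from B3LYP-D3(BJ)/def2-SVP in the gas phase, and a barrier is counted from the separated molecules. For this saddle point, the calculation gives a barrier in electronic energy above the separated molecules at ωB97M-V/def2-TZVP//B3LYP-D3(BJ)/def2-SVP in the gas phase that comes to 10.6 kcal/mol.

Now we can walk through the kinds of energy one at a time. Zero-point energy comes in next, and the saddle point carries a barrier in electronic energy with zero-point energy above the separated molecules at ωB97M-V/def2-TZVP//B3LYP-D3(BJ)/def2-SVP in the gas phase that comes to 12.1 kcal/mol. Enthalpy brings a barrier in enthalpy above the separated molecules at ωB97M-V/def2-TZVP//B3LYP-D3(BJ)/def2-SVP in the gas phase that comes to 11.3 kcal/mol. The harmonic free energy gives a barrier in free energy (harmonic, 1 atm) above the separated molecules at ωB97M-V/def2-TZVP//B3LYP-D3(BJ)/def2-SVP in the gas phase that comes to 26.2 kcal/mol. Treating the low modes after Grimme leaves a barrier in free energy (low modes after Grimme, 1 atm) above the separated molecules at ωB97M-V/def2-TZVP//B3LYP-D3(BJ)/def2-SVP in the gas phase that comes to 26.3 kcal/mol.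

One choice remains for a free energy. A standard state fixes the concentration at which every dissolved molecule is counted. On the other standard state, the low-mode treatment gives a barrier in free energy (low modes after Grimme, 1 M) above the separated molecules at ωB97M-V/def2-TZVP//B3LYP-D3(BJ)/def2-SVP in the gas phase that comes to 24.4 kcal/mol. The harmonic treatment on that standard state gives a barrier in free energy (harmonic, 1 M) above the separated molecules at ωB97M-V/def2-TZVP//B3LYP-D3(BJ)/def2-SVP in the gas phase that comes to 24.3 kcal/mol.

All of these figures start from the separated molecules. The other starting point is the complex that the two partners form. With that complex as the zero, the saddle point stands at a barrier in electronic energy above the complex of the two partners at ωB97M-V/def2-TZVP//B3LYP-D3(BJ)/def2-SVP in the gas phase that comes to 17.8 kcal/mol.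

The gap between those two zeros has a figure of its own. Here, counted from the complex of the two partners the barrier in electronic energy at B3LYP-D3(BJ)/def2-SVP in the gas phase is 10.6 kcal/mol higher than counted from the separated molecules. The depth of the complex is no sharp number here: in a double-zeta basis close partners borrow each other's basis functions, and that lowers both the complex and the transition state by a few kcal/mol against the separated molecules.

Where does the step lead once the ring has closed? The step has a reaction energy of -27.9 kcal/mol in electronic energy between the minima at the two ends of the path at ωB97M-V/def2-TZVP//B3LYP-D3(BJ)/def2-SVP in the gas phase. The path also shows a reaction energy of -14.0 kcal/mol in electronic energy between the minima at the two ends of the path at B3LYP-D3(BJ)/def2-SVP in the gas phase.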